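`c1ccc([C:5]#[N+:2][CH2-:8])cc1.c1csc([C:1]#[CH:4])c1`

Take nothing on trust; start with what the drawing itself shows. A phenyl ring sits on C5, and C5 is triply bonded to N2, which bears a positive formal charge. Next to N2 stands C8, a methylene end with a negative formal charge. In the other partner a thiophene ring sits on C1, and C1 is triply bonded to C4, which carries one hydrogen. The reaction as drawn is `c1ccc([C:5]#[N+:2][CH2-:8])cc1.c1csc([C:1]#[CH:4])c1>>c1ccc([C:5]2=[N:2][CH2:8][CH:4]=[C:1]2c2cccs2)cc1`.

The step drawn here, read from left to right, is a 1,3-dipolar cycloaddition of a nitrile ylide to an alkyne.

Now hold the two sides against each other, atom by atom. Two bonds form, C5-C1 and C8-C4. C1-C4 and C5-N2, drawn triple on the left, are drawn double on the right. N2 keeps its two neighbours, C5 and C8, and the formal charges on N2 and C8 are gone from the right-hand side. The phenyl ring stays on C5 and the thiophene ring stays on C1, and these two atoms are now joined, so the two rings end up on neighbouring atoms. The product as drawn holds a five-membered ring.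

The drawing ends there, and everything beyond it rests on the calculation. Its terms deserve a look in plain view: here the level is B3LYP-D3(BJ)/def2-SVP in the gas phase, energies are told in electronic energy and a barrier is measured from the complex of the two partners, save where something else is named. Charges are IAO charges and bond orders are Wiberg bond orders in the IAO basis. Along the path the bonds change in one stage.

Where on the way does the transition state lie?
The transition state comes at 26% of the stretch of the path in which the bonds change. And how far have the two forming bonds come there, judged by bond order? The two forming bonds have made 19% of their change in bond order at the transition state, on average: by that measure (under 40% early, over 60% late) it is early; where it lies on the way, in per cent of the stretch, is another measure.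

A sceptic wants the atoms themselves. Take C5 and C1, then C8 and C4: how far apart do they stand on the climb? At 25% of the stretch of the path in which the bonds change, the electronic energy at B3LYP-D3(BJ)/def2-SVP in the gas phase is 11.2 kcal/mol above the complex of the two partners, with C5-C1 at 2.56 Å (bond order 0.15), C8-C4 at 2.42 Å (0.22).

How high is the barrier, and does a second level of theory put it in another place? The calculation finds an 11.2 kcal/mol barrier in electronic energy above the complex of the two partners at B3LYP-D3(BJ)/def2-SVP in the gas phase, and beside it stands a 12.6 kcal/mol barrier in electronic energy above the complex of the two partners at ωB97M-V/def2-TZVP//B3LYP-D3(BJ)/def2-SVP in the gas phase.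

Further along the path, what do C5-C1 and C8-C4 show, and where is the energy by then? At 76% of the stretch of the path in which the bonds change, the electronic energy at B3LYP-D3(BJ)/def2-SVP in the gas phase is 36.9 kcal/mol below the complex of the two partners, with C5-C1 at 2.02 Å (bond order 0.73), C8-C4 at 1.64 Å (0.94). The point at 76% of that stretch is not the path's end: its energy stands 45.6 kcal/mol above the minimum at the product end of the path. The two ends differ by a -82.5 kcal/mol reaction energy in electronic energy between the minima at the two ends of the path at B3LYP-D3(BJ)/def2-SVP in the gas phase.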